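The forecaster thought first of a dipolar addition in which two new sigma bonds would close a ring at once. To keep the atoms straight for myself: partner A is `[CH2:9]=[N+:6](C)[N-:8]C(C)=O`, which bears N6, N8 and C9, and partner B is `[CH:7]#[C:4]OC`, which bears C4 and C7. The whole labelled reaction is `CC(=O)[N-:8][N+:6](C)=[CH2:9].CO[C:4]#[CH:7]>>CO[C:4]1=[CH:7][N:8](C(C)=O)[N:6](C)[CH2:9]1`. Reading the drawing only: N8 carries the formal negative charge and the acetyl group, N6 carries the formal positive charge and a methyl group, and C9 is the methylene end attached to N6. On the other molecule, C4 bears the methoxy group and C7 is the terminal carbon with its hydrogen. C9-C4 forms and N8-C7 forms. The product `COC1=CN(C(C)=O)N(C)C1` is a five-membered ring as drawn, and the formal charges are gone in it.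

Now the forecast, retold briefly. The forecaster reasoned that the acetyl group would pull electron density away from N8, and that C9 would be the electrophilic end of its molecule. It reasoned that the methoxy group would make the alkyne electron-rich, and that C7 would carry the nucleophilic character while C4 would be the polarised carbon next to oxygen. The forecaster judged that joining C9 to C4 and N8 to C7 would be the pairing that a simple polarity argument should disfavour. The barrier was therefore expected to lie somewhat above that of an ideally matched case. The forecaster argued further that an alkyne should add a bit more reluctantly than an alkene, since one of its pi bonds would have to bend out of line.

On geometry, the forecaster thought that neither pairing would be strongly matched, so it expected unequal but not wildly unequal distances at the saddle point. The carbon-carbon contact was expected to be the shorter of the two, since the forecaster pictured C9 as the most reactive site. The nitrogen-carbon contact was expected to be the longer one. The forecaster reasoned that both distances should still be beyond bonded lengths while the alkyne would already be bending, so it guessed a central transition state.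

On to the computed structure, one bond at a time. The optimised saddle point has C9-C4 measuring 2.23 Å at the transition state. The forecast of 2.20 Å for C9-C4 came out 0.03 Å too short, which counts as a hit. For reference, the same contact ends up as C9-C4 measuring 1.51 Å at the product end of the path. The other new contact is N8-C7 measuring 2.40 Å at the transition state. On this second distance: the forecast of 2.45 Å for N8-C7 came out 0.05 Å too long, which counts as a hit. In the ring it ends as N8-C7 measuring 1.41 Å at the product end of the path.

Lengths alone say nothing about how much bonding is there, and for that I need a convention: the bond orders are of Wiberg's kind, in the IAO basis and the charges are IAO charges, at B3LYP-D3(BJ)/def2-SVP. With that in hand, the bond order of C9-C4 at the transition state, 0.27, is larger than that of N8-C7, 0.21. The other two bonds on my list show up as C9-N6 with a bond order of 1.44 at the transition state and C4-C7 with a bond order of 2.46. As a share of the whole change, C9-C4 has made 27% of its change in bond order, and N8-C7 has made 18% of its change in bond order. On average the two forming bonds stand at 23% of their change in bond order. Along the path the bonds change in one stage. Where the saddle point sits on the path: the blind forecast that the transition state would be central does not hold: the transition state is early.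

A quick note on charge flow between the two molecules: partner A has given up 0.05 e of charge at the transition state, and partner B has taken up 0.05 e of charge at the transition state. The frontier orbitals are worth writing down too: the gap from the HOMO of partner A to the LUMO of partner B at B3LYP-D3(BJ)/def2-SVP, 7.4 eV, is larger than the gap from the HOMO of partner B to the LUMO of partner A at B3LYP-D3(BJ)/def2-SVP, 4.9 eV.

Finally the energies. Convention for these notes: the level is ωB97X-D/def2-TZVP//B3LYP-D3(BJ)/def2-SVP in the gas phase and the energies are given in electronic energy, unless something else is named; a barrier is counted from the separated molecules. For the overall change, the calculation finds a reaction energy in electronic energy between the separate, relaxed molecules of the two sides at ωB97X-D/def2-TZVP//B3LYP-D3(BJ)/def2-SVP in the gas phase that comes to -70.8 kcal/mol. The climb to the saddle point comes out as a barrier of 14.3 kcal/mol in electronic energy above the separated molecules at ωB97X-D/def2-TZVP//B3LYP-D3(BJ)/def2-SVP in the gas phase. The blind forecast of 17.0 kcal/mol for the barrier in electronic energy above the separated molecules at ωB97X-D/def2-TZVP//B3LYP-D3(BJ)/def2-SVP in the gas phase came out 2.7 kcal/mol too high.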